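What do the drawn structures say before any energy is asked for? The reactant is `[H]/[N:2]=[CH:8]/OC[C:6](O)([OH:5])[C:7](=O)O`. C8 is the carbon of an imine-type unit: it is double-bonded to N2, carries one hydrogen, and is tied through an ether oxygen and a methylene group to C6. C6 bears two hydroxyl groups, one of them O5 with H5, and it is also bonded to C7, the carbon of a carboxylic acid group. The product is `O=[C:7](O)[CH:8](OC[C:6](O)=[O:5])[NH2:2]`. There C7 sits on C8, N2 has become an amino nitrogen holding the former H5, and C6 is itself the carbon of a carboxylic acid group.

Which bonds have to change for that? C7-C6 breaks and C8-C7 forms, so the acid group is handed from one carbon to the other. O5-H5 breaks and N2-H5 forms, so the proton goes from the hydroxyl oxygen to the nitrogen. C6-O5 rises to a double bond, and C8-N2 drops to a single bond. At the saddle point the reacting atoms form a ring of six atoms.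

A barrier for this step is always a barrier at some level, and the first thing to know is where the structures come from. The saddle point and the minima on both sides were optimised at B3LYP-D3(BJ)/def2-SVP, and every other level is a single point on those structures. On the bookkeeping, energies are given in electronic energy at B3LYP-D3(BJ)/def2-SVP in the gas phase, unless something else is named, and a barrier is counted from the minimum at the reactant end of the path.

How far does the number depend on the level named beside it? Three changes of level have to be looked at, each counted from the level of the optimisation. What happens when only the name of the method changes and the basis set stays? Here, in electronic energy in the gas phase, the change from B3LYP-D3(BJ)/def2-SVP to B3LYP/def2-SVP//B3LYP-D3(BJ)/def2-SVP raises the barrier, counted from the minimum at the reactant end of the path, by 1.5 kcal/mol. What does the next level do, with another method and another basis set? For this saddle point, in electronic energy in the gas phase, the change from B3LYP-D3(BJ)/def2-SVP to M06-2X/def2-TZVP//B3LYP-D3(BJ)/def2-SVP raises the barrier, counted from the minimum at the reactant end of the path, by 6.8 kcal/mol. And the last of the three? In the same way, in electronic energy in the gas phase, the change from B3LYP-D3(BJ)/def2-SVP to ωB97M-V/def2-TZVP//B3LYP-D3(BJ)/def2-SVP raises the barrier, counted from the minimum at the reactant end of the path, by 5.6 kcal/mol.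

How high, then, is the barrier itself at each of these levels? Taken in the same order, with the saddle point and the minima on both sides kept as optimised at B3LYP-D3(BJ)/def2-SVP, the barrier in electronic energy above the minimum at the reactant end of the path in the gas phase comes to 46.7 kcal/mol at B3LYP-D3(BJ)/def2-SVP, 48.1 kcal/mol at B3LYP/def2-SVP, 53.5 kcal/mol at M06-2X/def2-TZVP and 52.2 kcal/mol at ωB97M-V/def2-TZVP.

One question remains: what separates the two ends of the path? At the level of the optimisation the step has a reaction energy of -13.3 kcal/mol in electronic energy between the minima at the two ends of the path at B3LYP-D3(BJ)/def2-SVP in the gas phase. The first single point yields a reaction energy of -13.8 kcal/mol in electronic energy between the minima at the two ends of the path at B3LYP/def2-SVP//B3LYP-D3(BJ)/def2-SVP in the gas phase. Next stands a reaction energy of -11.7 kcal/mol in electronic energy between the minima at the two ends of the path at M06-2X/def2-TZVP//B3LYP-D3(BJ)/def2-SVP in the gas phase. The series closes with a reaction energy of -13.2 kcal/mol in electronic energy between the minima at the two ends of the path at ωB97M-V/def2-TZVP//B3LYP-D3(BJ)/def2-SVP in the gas phase.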